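Which groups sit on or next to the reacting atoms of `C[C:9](=[O:5])[CH:4]=[C:1]=[O:6].CC(C)[C:10]#[CH:3]>>CC(C)[c:10]1[o:5][c:9](C)[cH:4][c:1](=[O:6])[cH:3]1`? In `C[C:9](=[O:5])[CH:4]=[C:1]=[O:6]`, C9 carries a methyl group and the carbonyl oxygen O5, and it is joined to C4, which bears one hydrogen. C4 is double-bonded to C1, the ketene carbon, and C1 carries O6. In `[CH:3]#[C:10]C(C)C`, the two ends of the triple bond are C10, which bears an isopropyl group, and C3, which bears one hydrogen.

The step drawn here, read from left to right, is a [4+2] cycloaddition of an alpha-oxoketene with an alkyne to a 4H-pyran-4-one.

Which atoms take part? The chain O5, C9, C4, C1 supplies four atoms, and the alkyne supplies C10 and C3. Each end of the chain meets one end of the alkyne.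

Which end meets which? O5 bonds to C10, the alkyne carbon with the isopropyl group, and C1 bonds to C3, the alkyne carbon with the hydrogen. Two bonds form: O5-C10 and C1-C3.

What becomes of the bonds already present? O5-C9, the carbonyl double bond of the acetyl group, drops to a single bond. C4-C1, the ketene double bond, drops to a single bond. C9-C4, a single bond in the reactant, rises to a double bond. C10-C3, the triple bond, drops to a double bond. No bond breaks.

What is new in `C[c:9]1[cH:4][c:1](=[O:6])[cH:3][c:10](C(C)C)[o:5]1`? It holds a six-membered ring with one oxygen in it, O5, which now joins C9 and C10. C1 now bears C3 as well as C4 and remains a carbonyl carbon with O6.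

In this class two molecules meet at the saddle point; level, geometries and harmonic frequencies: B3LYP-D3(BJ)/def2-SVP, gas phase; both barriers count from the separated molecules.

The energy that vibrations keep at absolute zero, the zero-point energy, differs between starting point and saddle point: that difference is added.

The barrier goes from 11.2 kcal/mol in electronic energy to 12.1 kcal/mol with zero-point energy: by +0.9 kcal/mol.

Four in five of 239 counted reactions of the class show a correction from +0.7 kcal/mol to +1.3 kcal/mol, median +1.0 kcal/mol.

Among these reactions a correction of +1.0 kcal/mol brought the electronic barrier to the one with zero-point energy, within a margin of 0.3 kcal/mol, in at least four cases in five.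

11.2 kcal/mol plus 1.0 kcal/mol makes 12.2 kcal/mol; computed: 12.1 kcal/mol; the gap, 0.1 kcal/mol, lies inside the margin. On the same geometries the more reliable ωB97M-V/def2-TZVP gives this step an electronic barrier of 19.2 kcal/mol.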